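`c1cc([C:3]([O:5][CH2:2][CH:8]=[CH2:7])=[S:9])ccn1`

Notes to self: start with the ring of six atoms, C2, C8, C7, S9, C3 and O5, in which the bonds change, and keep the step in front of me as drawn: `c1cc([C:3]([O:5][CH2:2][CH:8]=[CH2:7])=[S:9])ccn1>>c1cc([C:3](=[O:5])[S:9][CH2:7][CH:8]=[CH2:2])ccn1`. Going round that ring from the left side of the arrow to the right, S9-C7 forms and O5-C2 breaks. C3-O5 rises to a double bond while S9-C3 drops to a single bond. C2-C8 rises to a double bond and C8-C7 drops to a single bond. The three-carbon chain is held to oxygen by one end on the left and to sulfur by its other end on the right. The pyridine ring stays out of all this: it sits on C3 on both sides, untouched as drawn. The step drawn here, read from left to right, is a concerted [3,3] rearrangement of an O-allylic thiono compound to the S-allylic thiolo compound. In the calculation the transition state has these six atoms in a boat.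

What is open: how high is the saddle point above the reactant, how does that height depend on the kind of energy I quote, and where does the step lead? All the barriers below belong to one and the same saddle point. The level here is ωB97M-V/def2-TZVP//B3LYP-D3(BJ)/def2-SVP in the gas phase and the kind of energy electronic energy, save where another is named; a barrier is measured from the reactant at its lowest located minimum. The step has to cross a 32.6 kcal/mol barrier in electronic energy above the reactant at its lowest located minimum at ωB97M-V/def2-TZVP//B3LYP-D3(BJ)/def2-SVP in the gas phase.

Now the kinds of energy, one at a time. Zero-point energy comes next, with a 31.3 kcal/mol barrier in electronic energy with zero-point energy above the reactant at its lowest located minimum at ωB97M-V/def2-TZVP//B3LYP-D3(BJ)/def2-SVP in the gas phase. Enthalpy brings a 31.0 kcal/mol barrier in enthalpy above the reactant at its lowest located minimum at ωB97M-V/def2-TZVP//B3LYP-D3(BJ)/def2-SVP in the gas phase. Free energy gives a 31.9 kcal/mol barrier in free energy (harmonic, 1 atm) above the reactant at its lowest located minimum at ωB97M-V/def2-TZVP//B3LYP-D3(BJ)/def2-SVP in the gas phase. The low modes get their own treatment next, and the calculation has a 31.8 kcal/mol barrier in free energy (low modes after Grimme, 1 atm) above the reactant at its lowest located minimum at ωB97M-V/def2-TZVP//B3LYP-D3(BJ)/def2-SVP in the gas phase.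

The standard state says at which fixed concentration of a dissolved species its free energy is counted. With harmonic modes, that footing gives a 31.9 kcal/mol barrier in free energy (harmonic, 1 M) above the reactant at its lowest located minimum at ωB97M-V/def2-TZVP//B3LYP-D3(BJ)/def2-SVP in the gas phase. With the low modes treated after Grimme, it gives a 31.8 kcal/mol barrier in free energy (low modes after Grimme, 1 M) above the reactant at its lowest located minimum at ωB97M-V/def2-TZVP//B3LYP-D3(BJ)/def2-SVP in the gas phase.

Last question: where does the step lead? The step has a reaction energy of -10.9 kcal/mol in electronic energy between the minima at the two ends of the path at B3LYP-D3(BJ)/def2-SVP in the gas phase. It has a reaction energy of -12.8 kcal/mol in electronic energy between the minima at the two ends of the path at ωB97M-V/def2-TZVP//B3LYP-D3(BJ)/def2-SVP in the gas phase.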